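In the reaction `C[C:8]1=[C:9](Br)[C@@H:1]2[C:4](=O)[O:6][C@H:5]1[C:2](C(F)(F)F)=[CH:7]2>>O=[C:4]=[O:6].C[c:8]1[cH:5][c:2](C(F)(F)F)[cH:7][cH:1][c:9]1Br`, C1 and C5, the two carbons at which bonds break, each carry a hydrogen. C1 is joined to C4, C7 and C9, and C5 is joined to O6, C2 and C8. C4 is a carbonyl carbon linked through O6 to C5, and this gives a link of two atoms between C1 and C5. Two other links span the same pair of atoms. One runs from C5 through C2 and C7 to C1, with a double bond between C2 and C7; C2 bears the trifluoromethyl group and C7 a hydrogen. The other runs from C5 through C8 and C9 to C1, with a double bond between C8 and C9; C8 bears a methyl group and C9 a bromine atom.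

Two bonds break in this step: C1-C4 and C5-O6 are lost, and C4 and O6 leave as carbon dioxide, in which O6-C4 rises to a double bond. The six carbons left behind form a benzene ring. In that ring, C1-C7, C1-C9, C2-C5 and C5-C8 gain double-bond character, the double bonds C7-C2 and C9-C8 of the reactant become ring bonds, and C1 and C5 each bear a hydrogen as their one substituent.

This reaction's class has a card (a summary in numbers, counted over reactions of one class), which rests on 47 reactions of our own computing; each is, as drawn, a retro-Diels-Alder loss of carbon dioxide from the bicyclic adduct of a 2-pyrone and an alkyne; all of them start from the adduct of 2-pyrone, or a 2-pyrone with one group at position 3, 4, 5 or 6, and a disubstituted alkyne; their size: 11 to 15 non-hydrogen atoms in all. At ωB97M-V/def2-TZVP//B3LYP-D3(BJ)/def2-SVP in the gas phase, all energies are electronic; a barrier counts from the minimum at the reactant end of the path. The card's median barrier is 19.2 kcal/mol, and eight of ten of its barriers lie between 16.9 kcal/mol and 21.3 kcal/mol. For a member left out, the estimate by the others' median lies 1.9 kcal/mol from its calculated barrier on the mean; it comes within two kcal/mol for 68% of the members. Without this reaction in the count the card's median, its estimate, is 19.2 kcal/mol. Calculated, this reaction's barrier is 21.2 kcal/mol. This barrier lies at the upper edge of the span in which eight of ten of the card's barriers lie, within 0.1 kcal/mol of that end. Estimate and calculation lie 2.0 kcal/mol apart, the estimate too low; on the mean the card errs by 1.9 kcal/mol, so this miss is about as large. At the saddle point, for C1-C4 eight of ten of the card's reactions have 1.67 Å to 1.81 Å, the card estimates 1.73 Å, and the calculation gives 1.77 Å; for C5-O6 eight of ten of the card's reactions have 1.88 Å to 1.96 Å, the card estimates 1.93 Å, and the calculation gives 1.92 Å.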